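`CC(C)C[C@H]1C[C@@:9]2(C)[N:3]=[CH:6][C@@H:8]1[N:5]=[N:1]2`

C9-N1, C8-N5, C9-N3, N1-N5, C8-C6 and C6-N3 are the bonds to look at in `CC(C)C[C@H]1C[C@@:9]2(C)[N:3]=[CH:6][C@@H:8]1[N:5]=[N:1]2>>CC(C)C[C@H]1C[C:9](C)=[N:3][CH:6]=[CH:8]1.[N:5]#[N:1]`. As drawn, from left to right, this step is a retro-Diels-Alder loss of dinitrogen from the bicyclic adduct of an azine and an alkene.

What stands on the left? One molecule, `CC(C)C[C@H]1C[C@@:9]2(C)[N:3]=[CH:6][C@@H:8]1[N:5]=[N:1]2`. Its two bridgeheads, C9 and C8, are linked by three bridges of two atoms each. N1 and N5 form one bridge, with N1 on C9 and N5 on C8. N3 and C6 form the second, with N3 on C9 and C6 on C8. The third is a methylene on C9 and a methine on C8.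

What sits at the reacting atoms? C9 carries a methyl group. C8 and C6 each carry one hydrogen. The methine next to C8 bears the isobutyl group.

What stands on the right? Two molecules: `CC1=NC=C[C@@H](CC(C)C)C1`, a single six-membered ring with one nitrogen atom in it, and dinitrogen, `[N:5]#[N:1]`, made up of N1 and N5.

Which bonds are gone, and which are new? C9-N1 breaks, and C8-N5 breaks. No link appears between atoms that were apart on the left. C9-N3 rises to a double bond, and C8-C6 rises to a double bond. C6-N3 drops to a single bond. N1-N5, drawn double on the left, is drawn triple on the right.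

Each reaction energy is taken between the separate, relaxed molecules of the two sides; the energies are electronic, in the gas phase; only the level of the energy changes: the geometries are those of B3LYP-D3(BJ)/def2-SVP. From B3LYP-D3(BJ)/def2-SVP to ωB97M-V/def2-TZVP this step's reaction energy goes from -31.5 kcal/mol to -34.3 kcal/mol; the shift is -2.8 kcal/mol. Among the 538 steps counted for this class, the same change of level shifts the reaction energy by -3.1 kcal/mol in the median, by -3.6 kcal/mol to -2.4 kcal/mol in eight of ten; this step is among those counted and lies inside that span. Given a further step of the class, the class's rule gives its reaction energy at ωB97M-V/def2-TZVP as the one at B3LYP-D3(BJ)/def2-SVP less 3.1 kcal/mol, allowing 0.7 kcal/mol, as far as that span reaches from the median; the margin is on the shift between the two levels alone, not on how accurate either level is. This step by the rule: -31.5 kcal/mol less 3.1 kcal/mol comes to -34.6 kcal/mol, where ωB97M-V/def2-TZVP gives -34.3 kcal/mol; the difference, 0.3 kcal/mol, is inside the margin.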